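Which bonds have to be made and which broken, and between which labelled atoms? You can read them off the reaction as drawn: `CC(C)O[C:9](/[CH:1]=[CH:4]\[CH:3]=[CH2:2])=[C:8]=O>>CC(C)O[C:9]1=[CH:1][CH:4]=[CH:3][CH2:2][C:8]1=O`. The step drawn here, read from left to right, is a six-electron ring closure of a dienylketene to a cyclohexa-2,4-dienone. One bond has to be made: C8-C2 forms, joining the ketene carbon C8 to the terminal carbon C2. Which bond has to be broken outright? None; the other changes are changes of order. Now look at the reactant. C8 bears the ketene oxygen and is double-bonded to C9, and C9 carries an isopropoxy group and the chain C1, C4, C3, C2. In that chain the C1-C4 double bond is drawn cis, and C2 is a methylene end double-bonded to C3. What happens to these double bonds? C8-C9 drops to a single bond, C1-C4 drops to a single bond and C3-C2 drops to a single bond, while C9-C1 rises to a double bond and C4-C3 rises to a double bond. What is new in the product? You get a six-membered carbon ring in which C8 is a ketone carbon and C2 is a methylene group. Counted from the reactant at its lowest located minimum: electronic energies, gas phase, geometries from B3LYP-D3(BJ)/def2-SVP throughout. This step's barrier is 8.2 kcal/mol at B3LYP/def2-SVP and 7.3 kcal/mol at B3LYP-D3(BJ)/def2-SVP: it moves by -0.9 kcal/mol. For that change the class's median is -2.0 kcal/mol over 115 steps computed alike; eight of ten lie between -3.6 kcal/mol and -1.0 kcal/mol; this step lies over the upper end of that span. For a next step of this class computed alike, add the class's median to its barrier at B3LYP/def2-SVP and allow 1.6 kcal/mol either way for the barrier at B3LYP-D3(BJ)/def2-SVP: eight of ten or more of the counted steps lay inside. If nothing is added, this step's barrier at B3LYP/def2-SVP is 0.9 kcal/mol off the one at B3LYP-D3(BJ)/def2-SVP; with the median added the sum reads 6.2 kcal/mol and misses by 1.1 kcal/mol: within the allowance; on this step the median added makes the miss larger, not smaller; that allowance is the span's longer side from the median: a step can lie beyond the end nearer the median and within the allowance. This step belongs to the 115 steps counted.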